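How high is the barrier of this step, and how much does that number depend on the level of theory?

Begin with the ring of atoms in which the bonds change, a ring that exists at the saddle point of this reaction: `FC(F)(F)[C:5]([O:8][C@@H:7](c1ccoc1)[CH:4]=[CH2:1])=[NH:6]>>FC(F)(F)[C:5](=[O:8])[NH:6][CH2:1]/[CH:4]=[CH:7]\c1ccoc1`. Six reacting atoms make up that ring, N6, C5, O8, C7, C4 and C1, and its shape at the saddle point is a chair. Now read the two sides of the arrow. On the left, O8 links C5 to C7, C5 carries the trifluoromethyl group and a double bond to N6, C7 carries the furan ring, and C4 and C1 share the terminal double bond. On the right, N6 stands on C1, and O8 is a carbonyl oxygen on C5. So N6-C1 forms and O8-C7 breaks. The bonds between them change as well: C5-O8 rises to a double bond, N6-C5 drops to a single bond, C7-C4 rises to a double bond and C4-C1 drops to a single bond.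

As drawn, from left to right, this step is a [3,3]-sigmatropic rearrangement of an allylic imidate to an amide (the Overman type).

The saddle point and the minima on both sides were optimised at B3LYP-D3(BJ)/def2-SVP in the gas phase, and each other level here is a single point on those geometries. Three questions stand open. How high is the barrier at each level? How large is the shift against the level of the geometry? What becomes of the reaction energy?

One convention comes in here: unless something else is named, an energy here is an electronic energy at B3LYP-D3(BJ)/def2-SVP in the gas phase and a barrier is counted from the reactant at its lowest located minimum. The calculation gives a barrier that comes to 28.1 kcal/mol above the reactant at its lowest located minimum, in electronic energy at B3LYP-D3(BJ)/def2-SVP in the gas phase. Across the whole step it arrives at a reaction energy that comes to -22.3 kcal/mol between the reactant and the product, each at its lowest located minimum, in electronic energy at B3LYP-D3(BJ)/def2-SVP in the gas phase.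

Now take the other levels by name. Next comes B3LYP/def2-SVP, which shares its basis set with the level of the geometry. For this step it yields a barrier that comes to 32.6 kcal/mol above the reactant at its lowest located minimum, in electronic energy at B3LYP/def2-SVP//B3LYP-D3(BJ)/def2-SVP in the gas phase. In electronic energy in the gas phase, the change from B3LYP-D3(BJ)/def2-SVP to B3LYP/def2-SVP//B3LYP-D3(BJ)/def2-SVP raises the barrier, counted from the reactant at its lowest located minimum, by 4.5 kcal/mol. Its counterpart at the product end is a reaction energy that comes to -23.3 kcal/mol between the reactant and the product, each at its lowest located minimum, in electronic energy at B3LYP/def2-SVP//B3LYP-D3(BJ)/def2-SVP in the gas phase.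

Another functional with another basis set is the next case, M06-2X/6-31G(d). The same saddle point now carries a barrier that comes to 36.4 kcal/mol above the reactant at its lowest located minimum, in electronic energy at M06-2X/6-31G(d)//B3LYP-D3(BJ)/def2-SVP in the gas phase. In electronic energy in the gas phase, the change from B3LYP-D3(BJ)/def2-SVP to M06-2X/6-31G(d)//B3LYP-D3(BJ)/def2-SVP raises the barrier, counted from the reactant at its lowest located minimum, by 8.3 kcal/mol. The step as a whole shows a reaction energy that comes to -18.9 kcal/mol between the reactant and the product, each at its lowest located minimum, in electronic energy at M06-2X/6-31G(d)//B3LYP-D3(BJ)/def2-SVP in the gas phase.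

Then comes ωB97X-D/def2-TZVP, again with a functional and a basis set of its own. Here the saddle point carries a barrier that comes to 34.7 kcal/mol above the reactant at its lowest located minimum, in electronic energy at ωB97X-D/def2-TZVP//B3LYP-D3(BJ)/def2-SVP in the gas phase. From reactant to product the calculation reaches a reaction energy that comes to -21.8 kcal/mol between the reactant and the product, each at its lowest located minimum, in electronic energy at ωB97X-D/def2-TZVP//B3LYP-D3(BJ)/def2-SVP in the gas phase. In electronic energy in the gas phase, the change from B3LYP-D3(BJ)/def2-SVP to ωB97X-D/def2-TZVP//B3LYP-D3(BJ)/def2-SVP raises the barrier, counted from the reactant at its lowest located minimum, by 6.6 kcal/mol.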